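What happens when methanol and this ketone react, and how high is the barrier?

Let us read the groups on the reacting atoms from the reaction as drawn: `[CH3:5][OH:8].Fc1ccc([C:3](C2CC2)=[O:4])cc1>>[CH2:5]=[O:8].Fc1ccc([C@H:3](C2CC2)[OH:4])cc1`.

As drawn, from left to right, this step is an uncatalysed transfer of two hydrogens from an alcohol to a carbonyl group.

The alcohol is methanol, `[CH3:5][OH:8]`. Its single carbon, C5, bears the oxygen O8 and three hydrogens, and we call one of those hydrogens H5. The other two take no part in the changes. O8 bears the hydroxyl hydrogen H8.

The carbonyl partner is the ketone `[O:4]=[C:3](c1ccc(F)cc1)C1CC1`. Its carbonyl carbon, C3, has a double bond to O4 and carries two carbon groups. One is a cyclopropyl group, a three-membered ring joined to C3 through one ring carbon. The other is a six-membered benzene ring with a fluorine para to C3. As drawn, C3 and O4 bear no hydrogen. Both rings appear unchanged on the two sides of the arrow.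

Now the bonds. On the methanol side, H5-C5 breaks and O8-H8 breaks. On the ketone side, H5-C3 forms and H8-O4 forms. H5 starts on carbon and ends on carbon, from C5 to C3. H8 starts on oxygen and ends on oxygen, from O8 to O4. Between the heavy atoms, C5-O8 rises to a double bond and C3-O4 drops to a single bond.

The products are formaldehyde, `[CH2:5]=[O:8]`, and the secondary alcohol `[OH:4][C@H:3](c1ccc(F)cc1)C1CC1`. What is new in the alcohol is that C3 is now a stereocentre, drawn as one configuration, with the former H5 as its hydrogen and O4 as a hydroxyl oxygen.

Counted from the separated molecules; in this class two molecules meet at the saddle point; all at B3LYP-D3(BJ)/def2-SVP, geometries and harmonic frequencies too, as ideal gases at 298.15 K and 1 atm each.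

Added here are the changes in zero-point energy and thermal enthalpy and the entropy term, which is minus the temperature times the change in entropy.

The barrier goes from 25.7 kcal/mol in electronic energy to 35.0 kcal/mol in free energy: by +9.3 kcal/mol.

The entropy term alone comes to +13.0 kcal/mol: at the saddle point two molecules move as one unit, and free motion has turned into vibration.

In the 91 reactions counted for this class the median correction is +9.7 kcal/mol, four in five from +8.9 kcal/mol to +10.4 kcal/mol; here it lies inside that range.

For a further reaction of the class: its electronic barrier plus 9.7 kcal/mol, margin 0.8 kcal/mol: enough in at least four of five counted reactions.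

25.7 kcal/mol plus 9.7 kcal/mol makes 35.4 kcal/mol; computed: 35.0 kcal/mol; the gap, 0.4 kcal/mol, lies inside the margin. B3LYP-D3(BJ)/def2-SVP puts this step's electronic barrier too low: on the same geometries ωB97M-V/def2-TZVP gives 34.5 kcal/mol.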